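Bonds to sort out, labels as in `COC(=O)[C:9]1=[C:5](c2ccc(C#N)cc2)[CH2:2][O:3][C:6](=O)[CH2:7]1>>COC(=O)[C:9]([C:5](c1ccc(C#N)cc1)=[CH2:2])=[CH2:7].O=[C:6]=[O:3]`: C7-C6 and C2-O3 break, C7-C9, C5-C2 and O3-C6 each rise to a double bond, and C9-C5 drops to a single bond. The step drawn here, read from left to right, is a retro-hetero-Diels-Alder loss of carbon dioxide from a 3,6-dihydro-2-pyranone to a diene. Note for later: no pair of atoms unbonded in the reactant ends up bonded, so all the new bonding sits on links the ring already has.

Reactant first. `COC(=O)[C:9]1=[C:5](c2ccc(C#N)cc2)[CH2:2][O:3][C:6](=O)[CH2:7]1` is a six-membered cyclic ester; going round the ring, the atoms are C9, C5, C2, O3, C6, C7, then back to C9. C6 is the carbonyl carbon of the ring ester: it bears an unlabelled carbonyl oxygen and is bonded to the ring oxygen O3 and to C7. C7 is a methylene carbon between C6 and C9. C2 is the other methylene carbon, between C5 and O3. The one double bond of the ring is C9-C5, and both of its carbons are substituted. C9 bears the methyl ester group, attached through its carbonyl carbon. C5 bears a phenyl ring with a cyano group para to the point of attachment. Neither of these groups has a bond on the list of changes, and no hydrogen moves: C2 and C7 each keep their two hydrogens.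

Products: the ring is gone. C6 leaves with O3 and its carbonyl oxygen as carbon dioxide, `O=C=O`. The open chain left behind is `[CH2:7]=[C:9]([C:5](=[CH2:2])c1ccc(C#N)cc1)C(=O)OC`, with two new terminal methylene ends: C7 on C9, which keeps the ester group, and C2 on C5, which keeps the cyano-bearing phenyl ring.

Counted from the reactant at its lowest located minimum: electronic energies, gas phase, geometries from B3LYP-D3(BJ)/def2-SVP throughout. This step's barrier reads 44.1 kcal/mol at B3LYP/def2-SVP and 43.4 kcal/mol at B3LYP-D3(BJ)/def2-SVP, a move by -0.7 kcal/mol. Over 476 steps of the class, computed alike, that change has a median of -1.0 kcal/mol; its middle eight tenths run from -1.7 kcal/mol to -0.1 kcal/mol: this step lies inside that span. Add the class's median to a barrier at B3LYP/def2-SVP: in eight of ten or more of these steps the sum lay within 0.9 kcal/mol of the barrier at B3LYP-D3(BJ)/def2-SVP; on a next step of the class allow for as much. For this step too the sum came within the allowance: 43.1 kcal/mol, 0.3 kcal/mol from its barrier at B3LYP-D3(BJ)/def2-SVP.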